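Which bonds are made and broken in `N#CC/[C:9]([CH3:2])=[CH:7]/[CH:5]=[O:6]>>N#CC[C:9](=[CH2:2])/[CH:7]=[CH:5]\[OH:6]`, and what is the barrier of this step? The bond to be made is H2-O6, and the bond to be broken is H2-C2. As drawn, from left to right, this step is a [1,5] sigmatropic shift of hydrogen from a methyl group, cis to the carbonyl group, to the oxygen of an enone or enal, giving a dienol. The reactant is an enal: C5 is the aldehyde carbon, bonded to O6, C7 and one hydrogen. C7 bears one hydrogen. C9 carries the methyl carbon C2, which holds H2, and a methylene group bearing the cyano group; that methylene group stands trans to C5 as drawn. C2-C9 rises to a double bond, C9-C7 drops to a single bond, C7-C5 rises to a double bond and C5-O6 drops to a single bond. The product is a dienol: C2 is a terminal methylene carbon, O6 is a hydroxyl oxygen on C5, and C9 and O6 stand cis across C7-C5 as drawn. The barriers told here are electronic energies, all at B3LYP-D3(BJ)/def2-SVP; every barrier is taken from the reactant at its lowest located minimum; no structure was relaxed in a solvent model: each such model acts on the gas-phase geometries as they are. The barrier of this step is 27.5 kcal/mol in the gas phase, 28.6 kcal/mol in a conductor-like polarizable continuum model of acetonitrile, and the shift is +1.1 kcal/mol. In the class as counted, 169 steps, the shifts centre on a median of +1.1 kcal/mol, with eight of ten inside +0.7 kcal/mol to +1.5 kcal/mol; this step, itself counted, lies within that span. Turning to a further step of this class, to get the barrier in the conductor-like model of acetonitrile, add 1.1 kcal/mol to the one in the gas phase, the margin being 0.4 kcal/mol, the farthest that the span runs from its median; the margin is as wide as the shift scatters in the class and says nothing of a model's accuracy. Put to this step, the rule gives 27.5 kcal/mol plus 1.1 kcal/mol, or 28.6 kcal/mol: to the tenth the barrier computed in the conductor-like model of acetonitrile; without the 1.1 kcal/mol of the rule the gap is 1.1 kcal/mol.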